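Let us begin with what the board shows us: `C1C[C@](CC[C@H]1[N:9]1Cc2nnc(n2CC1)C(F)(F)F)(CN)c1cc(ccc1)Cl.[CH3:3][Cl:4]>>NC[C@]1(c2cccc(Cl)c2)CC[C@H]([N@+:9]2([CH3:3])CCn3c(nnc3C(F)(F)F)C2)CC1.[Cl-:4]`. N9 is a ring nitrogen with three carbon neighbours, namely two ring methylene carbons and a carbon of the cyclohexane ring. The ring that holds N9 has six members and shares an edge with a triazole ring. One methylene neighbour of N9 is bonded directly to a triazole carbon, and the other is bonded to a second methylene, which carries a triazole nitrogen. The other triazole carbon of that shared edge's ring bears the trifluoromethyl group. On the cyclohexane ring, a quaternary carbon bears an aminomethyl group and a chlorophenyl group. As drawn, that primary amine takes no part in the change. The other partner is much plainer: C3 carries three hydrogens and Cl4.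

We need only two changes in bonding. N9-C3 forms and C3-Cl4 breaks. In the product, N9 has four carbon neighbours and a formal positive charge, and Cl4 is chloride.

As drawn, the step is a halide displacement at carbon by a tertiary amine.

Now let us put our questions on the board. How long are the two changing bonds at the transition state? Where do those lengths stand beside the bonds in the stable species on either side? Chloromethane carries C3-Cl4 of length 1.79 Å at the reactant end, and the methylated nitrogen carries N9-C3 of length 1.51 Å at the end of the path. The saddle point shows lengths of 1.90 Å for N9-C3 and 2.37 Å for C3-Cl4 at the saddle.

What do the bond orders say about that same structure? We need one convention here: GFN2-xTB provided the Wiberg bond orders and the charges. The calculation yields an N9-C3 bond order of 0.43 at the saddle, alongside a C3-Cl4 bond order of 0.49.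

Which partner gives up electrons, and which receives them? The substrate has given up charge at the saddle point, and the chloromethane has taken up charge at the transition state.

That leaves us with one question: how high is the climb?

The source of the geometries and energies is OrbMol v2, which is a neural network potential. For what comes now, gas-phase free energy (Grimme's treatment of low modes, 298 K, 1 atm) is meant, measured from the separate molecules, unless said otherwise. For this step, the computation returns a 47.8 kcal/mol barrier. The barrier is that of a single initial conformer. The potential approximates ωB97M-V with def2-TZVPD.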